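`c1cc([C:9]([CH2:3][O:5][CH:1]=[CH2:4])=[CH2:2])co1`

Let us take this case bond by bond. One new bond has to be made, C4-C2, and one old bond has to go, O5-C3. Write the whole change down so that you can see the labels: `c1cc([C:9]([CH2:3][O:5][CH:1]=[CH2:4])=[CH2:2])co1>>c1cc([C:9](=[CH2:3])[CH2:2][CH2:4][CH:1]=[O:5])co1`.

What does the reactant `[CH2:4]=[CH:1][O:5][CH2:3][C:9](=[CH2:2])c1ccoc1` look like? O5 links the methylene C3 to the vinyl carbon C1, and C1 carries a double bond to the terminal C4. On the other side, C3 is attached to C9, which bears the furan ring and a double bond to the methylene C2. Follow the chain with your finger: C4, C1, O5, C3, C9, C2. Six atoms, with C4 and C2 as the two ends.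

What else has to shift when the ends join? C4-C1 drops to a single bond, and C1-O5 rises to a double bond, which gives the aldehyde group of `[CH2:3]=[C:9]([CH2:2][CH2:4][CH:1]=[O:5])c1ccoc1`. C9-C2 drops to a single bond, and C3-C9 rises to a double bond. The furan ring stays on C9 throughout and takes no part in the list of changing bonds.

And the shape at the saddle point? There the reacting atoms form a ring of six atoms, and the calculation finds it as a boat. That geometry, like those of the minima on both sides, was optimised at B3LYP-D3(BJ)/def2-SVP in the gas phase; each of the other levels is a single point on these structures.

Now you need a convention for the energies: energies are given in electronic energy at B3LYP-D3(BJ)/def2-SVP in the gas phase, unless something else is named, and a barrier is counted from the reactant at its lowest located minimum.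

Two questions are open. Which way does the barrier of this one step shift when you go from the level of the geometry to each of the three others, and by how much? Take the levels one at a time.

Start with the closest name. In electronic energy in the gas phase, the change from B3LYP-D3(BJ)/def2-SVP to PBE0-D3(BJ)/def2-SVP//B3LYP-D3(BJ)/def2-SVP raises the barrier, counted from the reactant at its lowest located minimum, by 2.7 kcal/mol.

Next, a different family and a different basis set. In electronic energy in the gas phase, the change from B3LYP-D3(BJ)/def2-SVP to M06-2X/6-31G(d)//B3LYP-D3(BJ)/def2-SVP raises the barrier, counted from the reactant at its lowest located minimum, by 6.2 kcal/mol.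

The third one is the range-separated level. In electronic energy in the gas phase, the change from B3LYP-D3(BJ)/def2-SVP to ωB97X-D/6-311+G(d,p)//B3LYP-D3(BJ)/def2-SVP raises the barrier, counted from the reactant at its lowest located minimum, by 3.9 kcal/mol.

How high, then, is the climb itself? At the level of the geometry the saddle point stands at a barrier of 31.4 kcal/mol in electronic energy above the reactant at its lowest located minimum at B3LYP-D3(BJ)/def2-SVP in the gas phase.

In the same order as before, the first single point yields a barrier of 34.1 kcal/mol in electronic energy above the reactant at its lowest located minimum at PBE0-D3(BJ)/def2-SVP//B3LYP-D3(BJ)/def2-SVP in the gas phase.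

For the second you get a barrier of 37.6 kcal/mol in electronic energy above the reactant at its lowest located minimum at M06-2X/6-31G(d)//B3LYP-D3(BJ)/def2-SVP in the gas phase.

For the third, write down a barrier of 35.4 kcal/mol in electronic energy above the reactant at its lowest located minimum at ωB97X-D/6-311+G(d,p)//B3LYP-D3(BJ)/def2-SVP in the gas phase.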